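`C[C@@H:7]([OH:4])[CH2:11][CH:3]=O>>C[CH:7]=[O:4].O=[C:3]=[CH2:11].[H][H]` is the first reaction and `O=[C:2]1N[O:1][CH2:13][CH2:10]1>>[CH2:13]=[CH2:10].O=[C:2]1N[O:1]1` is the second reaction, each drawn with labels on the atoms whose bonds change.

What goes into the first reaction is a single open-chain molecule, `C[C@@H:7]([OH:4])[CH2:11][CH:3]=O`. It is an aldehyde of four carbons with a hydroxyl group on the carbon next but one to the aldehyde carbon. C7 carries a methyl group, one hydrogen and the hydroxyl oxygen O4, and O4 carries H4. C7 is joined to the methylene carbon C11. C11 is joined to the aldehyde carbon C3, which holds H3 and a doubly bonded oxygen. Walk from H4 through O4, C7, C11 and C3 to H3 and you have passed six atoms. Bringing the two hydrogen ends into contact closes the ring of six that the reacting atoms form at the transition state. Three bonds break: O4-H4, C3-H3 and C7-C11. One bond forms, H4-H3. C7-O4 rises to a double bond, and C11-C3 rises to a double bond too. The chain comes apart into three molecules. Acetaldehyde, `C[CH:7]=[O:4]`, is built from the methyl group, C7 and O4. Ketene, `[CH2:11]=[C:3]=O`, is built from C11, C3 and the carbonyl oxygen that C3 had all along. Dihydrogen, `[H][H]`, is H4 joined to H3. New at the end are a carbonyl group on C7, a carbon-carbon double bond right next to the carbonyl group of C3, and a molecule of hydrogen gas. Gone are the hydroxyl group and the aldehyde hydrogen.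

Each barrier is counted from the minimum at the reactant end of the path; all stand at ωB97M-V/def2-TZVP on geometries from B3LYP-D3(BJ)/def2-SVP in the gas phase. Temperature 298.15 K; zero-point and thermal terms from a frequency calculation at B3LYP-D3(BJ)/def2-SVP. The barrier of the first reaction, kind by kind, in kcal/mol: 83.3 (electronic energy), 76.8 (with zero-point energy), 76.7 (enthalpy), 77.2 (free energy, harmonic, 1 atm), 76.9 (free energy, low modes after Grimme, 1 M).

The second reaction also starts from one molecule, `O=[C:2]1N[O:1][CH2:13][CH2:10]1`. It is a ring of five atoms with a carbonyl oxygen hanging outside it. Going round, the ring runs C2, a nitrogen, O1, C13, C10 and back to C2. C2 is the carbonyl carbon. The nitrogen next to it bears one hydrogen and is bonded to O1. C13 and C10 are methylene groups, C13 on O1 and C10 on C2. Two bonds break, C10-C2 and C13-O1. One bond forms, C2-O1. C13-C10 rises to a double bond. C13 and C10 leave with their four hydrogens as ethylene, `[CH2:13]=[CH2:10]`. What stays is `O=[C:2]1N[O:1]1`, a ring of three atoms. It is made of C2, the nitrogen and O1, and it still has the carbonyl oxygen on C2 and the hydrogen on nitrogen. At the transition state the reacting atoms C2, O1, C13 and C10 form a ring of four. All five hydrogens stay on the atoms that held them in the starting ring.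

For the second reaction, in kcal/mol: 87.7 in electronic energy, 84.0 with zero-point energy, 84.4 as an enthalpy, 83.7 as a free energy (harmonic, 1 atm), 83.7 as a free energy (low modes after Grimme, 1 M). From 1 atm to 1 M neither free-energy barrier moves: in each reaction one species becomes one saddle point. What is left of the last step once the standard state is set aside, about -0.4 in the first reaction and about 0.0 kcal/mol in the second, is the low modes' treatment after Grimme.

Read off the drawings, the two have some things in common. Each starting molecule has six atoms other than hydrogen, and each contains one carbonyl group. Each is a single molecule coming apart, and in each a single bond between two carbons becomes a double bond in one of the fragments. They also differ in several ways. The first reaction starts from an open chain and ends in three molecules. The second reaction starts from a ring and ends in two molecules, one of them again a ring. The hydroxy aldehyde is made of carbon, hydrogen and oxygen alone, while the ring holds a nitrogen, which keeps all three of its bonds. The first reaction turns an alcohol carbon into a carbonyl carbon. The second reaction keeps its one carbonyl group and gives its carbon a new single bond to oxygen. On the count of molecules and on the hydrogens, in the first reaction a hydrogen is among the atoms whose bonds form or break, in the second reaction none is; both start from one molecule and end as more than one.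

For the chain that gives off dihydrogen and the ring that gives off ethylene, the calculation finds that zero-point energy shifts the first reaction's barrier by -6.5 and the second reaction's by -3.7 kcal/mol; 2.8 kcal/mol lies between the two steps, and the lower one is the first reaction's. Eight bonds to hydrogen can be counted in the drawn hydroxy aldehyde and five in the drawn ring, and the first reaction has eight modes above 2,500 cm-1 in the reactant and six at the saddle point; the second has five and five; in both the first count equals the number of bonds to hydrogen atoms. Sorted at the same dividing line, the modes above 2,500 cm-1 move the first reaction's barrier by -9.2 and the second's by +0.4 kcal/mol: the first reaction's part is the lower by 9.6 kcal/mol; all other modes together move the first's by +2.7 and the second's by -4.1 kcal/mol. In the pair at hand, as in 78 of 100 pairs of this kind, the reaction with a hydrogen among the atoms whose bonds form or break has the lower zero-point step. The modes above 2,500 cm-1 are the stretches of the bonds to hydrogen; in the first reaction the two bonds to hydrogen that break have no such stretch at the saddle point, and these stretches' zero-point energy comes off the barrier. Placed beside other one-molecule reactions of its own shape, -6.5 kcal/mol is the first reaction's zero-point step; the 1,084 reactions from one molecule with a hydrogen among the atoms whose bonds form or break, whose changing bonds close a ring of six, have a median of -3.9, with the first tenth at -5.4 and the last at -2.1 kcal/mol: it lies below the first. Likewise for the ring that gives off ethylene, the second reaction's zero-point step, -3.7 kcal/mol, lies below the first tenth of the 2,894 reactions from one molecule with no hydrogen among the atoms whose bonds form or break, whose changing bonds close a ring of four: median -1.9, first and last tenth -3.3 and -0.8 kcal/mol. Between the chain and the ring, the second reaction's barrier is the higher in both: by 4.4 kcal/mol in electronic energy and by 6.8 kcal/mol in free energy (low modes after Grimme, 1 M), a gap wider by 2.4 kcal/mol.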